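`N[CH:6]1[CH2:9][CH:3]1C/[CH:8]=[CH:4]\O>>N/[CH:6]=[CH:9]/[CH:3]1C[CH:8]1[CH2:4]O` shows the bonds that change. The reactant is a cyclopropane bearing an amino group and a side chain that ends in an enol; the product is an enamine attached to a new cyclopropane that carries a hydroxymethyl group. C3-C8 and C4-H9 form, while C6-C3 and C9-H9 break. The reacting atoms make a ring of six atoms at the transition state.

The IAO charges on the named atoms, at B3LYP-D3(BJ)/def2-SVP, in e, each at the reactant end of the path, at the transition state and at the product end: H9 0.14, 0.10, 0.14; C9 -0.28, -0.23, -0.24; C6 -0.02, 0.04, -0.03; C3 -0.15, -0.22, -0.11; C8 -0.24, -0.23, -0.15; C4 0.07, -0.04, -0.04. C4 is the alkene carbon that bears the hydroxyl group, and it is the atom that receives H9; in the calculation, among the named atoms C4 has become more negative by 0.11 e on the way to the transition state, more than any other.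

Again reactant end, transition state, product end of the path: the Wiberg orders (IAO basis, at B3LYP-D3(BJ)/def2-SVP) of the bonds that change: C4-H9 0.00, 0.34, 0.93; C3-C8 0.00, 0.43, 0.93; C9-H9 0.95, 0.56, 0.00; C6-C3 0.94, 0.25, 0.01; C6-C9 0.98, 1.24, 1.77; C4-C8 1.82, 1.39, 1.00. C6-C3 is the ring bond between the carbon bearing the amino group and the carbon bearing the side chain, and C4-H9 is the new bond to hydrogen at the carbinol carbon; of the bonds that form or break, C6-C3, which breaks, has come furthest at the transition state, 74% of its change in bond order, and C4-H9, which forms, least, 37%. Over the bonds that form or break (C4-H9, C3-C8, C9-H9 and C6-C3), and not over those that only change their order, the synchronicity at the transition state comes to 0.84; at 1 all of them would have gone through the same share of their change in bond order. C4-H9 makes up 56% of the stretching of the four forming and breaking bonds in the transition state's imaginary mode (1052i cm-1): the largest share. Reactant end of the path, transition state, product end: in that order, the sum of the Wiberg orders of the changing bonds that end at one atom: C4 (C4-H9 and C4-C8): 1.82, 1.73, 1.93, the transition state's neither the lowest nor the highest of the three by as much as 0.10. For the transfer of H9 and the exchange of one cyclopropane for the other, the computed path has a barrier of 73.3 kcal/mol in electronic energy above the minimum at the reactant end of the path at ωB97M-V/def2-TZVP//B3LYP-D3(BJ)/def2-SVP in the gas phase.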